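`C/[N+:8]([CH2-:1])=[CH:9]/C#N.C1CC1[CH:7]=[CH2:6]>>C[N:8]1[CH2:1][CH2:6][C@@H:7](C2CC2)[C@@H:9]1C#N`

`C/[N+:8]([CH2-:1])=[CH:9]/C#N.COC[CH:7]=[CH2:6]>>COC[C@@H:7]1[C@@H:9](C#N)[N:8](C)[CH2:1][CH2:6]1`

Taken from left to right as drawn, the one reaction is a 1,3-dipolar cycloaddition of an azomethine ylide to an alkene and so is the other.

The single change between the two reactions is the group on C7: a cyclopropyl ring in the cyclopropyl member, a methoxymethyl chain in the methoxymethyl member. The left-hand side of each holds two molecules. One is the azomethine ylide: the positively charged N8 carries a methyl group and the methylene end C1, which bears the negative charge, and is double-bonded to C9, the carbon with the cyano group. The other is a terminal alkene, with C6 as its methylene end and C7 as its substituted carbon. The right-hand side of each is one uncharged molecule with a five-membered ring. That ring runs N8, C1, C6, C7, C9 and back to N8. Two bonds are new: C9-C7 and C1-C6. No bond is lost between any pair of atoms; C7-C6 drops to a single bond, and the nitrogen-carbon double bond of the ylide is single on the right-hand side. The changed group stands on C7 on both sides, an atom whose bonds change. In the cyclopropyl member a ring carbon is the point of attachment; in the methoxymethyl member a methylene carbon is, with the oxygen beyond it.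

Two reaction energies within 1.0 kcal/mol of each other are too close to call; otherwise the more negative one is named as the lower; neither the level nor the medium changes: each number is a reaction energy at B3LYP-D3(BJ)/def2-SVP in the gas phase; the four numbers rest on the structures optimised at B3LYP-D3(BJ)/def2-SVP, on which the harmonic frequencies are computed at the same level; right-hand side less left-hand side, taken between the separate, relaxed molecules of the two sides: that is either member's reaction energy; in the free energies the temperature is 298.15 K and each molecule is an ideal gas at 1 atm; both reactions join two molecules into one; the entropy lost with the free motion of two molecules enters only the free energy, with a plus sign. For the reaction energy in electronic energy the calculation returns -57.1 kcal/mol for the cyclopropyl member and -60.5 kcal/mol for the methoxymethyl member: a difference of 3.4 kcal/mol, and the methoxymethyl member lies lower. In free energy the cyclopropyl member shows a reaction energy of -38.0 kcal/mol, the methoxymethyl member one of -41.1 kcal/mol; the methoxymethyl member's reaction energy is the lower of the two, by 3.1 kcal/mol. The difference, the methoxymethyl member's reaction energy less the cyclopropyl member's, is what a formal exchange would cost or give: the methoxymethyl member's reaction forwards together with the cyclopropyl member's backwards. Between electronic energy and free energy the shifts in reaction energy are +19.1 kcal/mol for the cyclopropyl member, +19.4 kcal/mol for the methoxymethyl member; the difference reads -3.4 kcal/mol in electronic energy and -3.1 kcal/mol in free energy and so changes by 0.3 kcal/mol. The count for this class covers 381 pairs built from 354 reactions: 0.5 kcal/mol is the median size of a difference's change, 18.6 kcal/mol that of a reaction energy's shift; in eight pairs out of ten the change is 1.0 kcal/mol or less; a lower member can be named in electronic energy in 298 pairs: in free energy the same member is lower in 278, the other in none, and the call is too close in 20; that count includes this pair. Looking ahead to the next pair of this class, the difference in electronic energy serves as the estimate in free energy, to within 1.0 kcal/mol eight times out of ten; the lower member stays the lower in 278 of 298 pairs that can be ranked; for a single reaction energy the median shift is 18.6 kcal/mol, two times the difference's 0.5 kcal/mol or more; what is measured is the change of the kind of energy, not the error of the harmonic treatment. This pair: a change of 0.3 kcal/mol in the difference, within the 1.0 kcal/mol that covers eight pairs in ten; the ranking is the same both times: the methoxymethyl member lies lower in electronic energy and in free energy.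

How often such an estimate holds was counted on some computed cases of the class; for further cases it may hold less often.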